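Which bonds form and which break? That is always where you start, and here is the first case: `[H]/[N:5]=[CH:11]\O.O=[CH2:3]>>O=[CH:3][NH:5][CH2:11]O`. Read the left side with me. The molecule `[H]/[N:5]=[CH:11]\O` has a nitrogen, N5, that carries one hydrogen and is doubly bonded to the carbon C11. C11 in turn carries a hydrogen and a hydroxyl group. Its partner `O=[CH2:3]` is formaldehyde: the carbon C3 is doubly bonded to oxygen and holds two hydrogens, one of them named H3.

Now the changes. N5-C3 forms, and that ties the two molecules into one chain. C3-H3 breaks and C11-H3 forms: the hydrogen H3 leaves the formaldehyde carbon and ends on C11. C11-N5 drops to a single bond. What is there at the end that was not there at the start? Look at `O=[CH:3][NH:5][CH2:11]O`. The carbon C3 keeps its double bond to oxygen and one hydrogen, and it is now bonded to N5: you read a formyl group on nitrogen. C11 has become a saturated carbon, with two hydrogens, the hydroxyl group and N5 around it. Which atoms take part? C3, H3, C11 and N5, and at the transition state these reacting atoms form a ring of four atoms.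

Now the second case: `O[CH:7]=[O:1].O[C:8]#[CH:2]>>O[C:8]1=[CH:2][CH:7](O)[O:1]1`. Here `O[CH:7]=[O:1]` is formic acid: C7 bears a hydrogen and a hydroxyl group and is doubly bonded to O1. The partner `O[C:8]#[CH:2]` is an alkyne with a hydroxyl group on C8 and a hydrogen on C2, and a triple bond joins the two carbons. C7-C2 forms and O1-C8 forms. C7-O1 drops to a single bond. The triple bond of the alkyne is drawn as a double bond in the product. Does any bond break outright? None does: every atom keeps the neighbours it had and four of them pick up a new one. Walk round `O[C:8]1=[CH:2][CH:7](O)[O:1]1` and you pass O1, C8, C2 and C7 and come back to O1. The product is a ring of four atoms, one oxygen and three carbons. One hydroxyl group sits on C8, the other on C7, just where they sat in the starting molecules. At the transition state the reacting atoms again form a ring of four atoms.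

Put the two drawings side by side. Where are they alike? Each brings a carbonyl compound together with a partner that has a multiple bond and a hydroxyl group, each makes two new bonds, and each passes through a four-atom ring of reacting atoms. Where do they part? Nitrogen appears in one drawing alone. One product is an open chain that still holds a carbonyl group. The other is a closed ring in which the carbonyl group of the acid is gone. And there are other differences that you can find in the drawings yourself. Note this for what comes next: in the first reaction a hydrogen is among the atoms whose bonds form or break, in the second reaction none is; both start from two molecules and end as one.

How high is each barrier, and what happens to it on the way from electronic energy to free energy? Each barrier is counted from the separated molecules; all stand at ωB97M-V/def2-TZVP on geometries from B3LYP-D3(BJ)/def2-SVP in the gas phase. The frequencies at B3LYP-D3(BJ)/def2-SVP give the zero-point and thermal terms; the temperature is 298.15 K. The first reaction's barrier in kcal/mol: electronic energy 46.9; with zero-point energy 47.4; enthalpy 46.1; free energy (harmonic, 1 atm) 58.0; free energy (low modes after Grimme, 1 M) 56.1. For the second reaction, in kcal/mol: 44.3 in electronic energy, 45.1 with zero-point energy, 44.2 as an enthalpy, 56.1 as a free energy (harmonic, 1 atm), 54.3 as a free energy (low modes after Grimme, 1 M).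

Take the kinds of energy in turn. What does the zero-point energy do? In the calculation, adding zero-point energy moves the first reaction's barrier by +0.5 kcal/mol and the second's by +0.8 kcal/mol: about the same step in both. And the passage to the free energy? There, from enthalpy to free energy (harmonic, 1 atm) the first reaction's barrier shifts by +11.9 kcal/mol and the second's by +11.9 kcal/mol: the two steps are about the same.

How do the two zero-point steps sit among other computed reactions of their own sort? For the reaction with the moving hydrogen, among the 974 computed reactions from two molecules with a hydrogen among the atoms whose bonds form or break the zero-point step has a median of -0.7 kcal/mol and its first and last tenth at -3.1 kcal/mol and +1.7 kcal/mol: the first reaction's, +0.5 kcal/mol, lies between these two tenths. For its companion, among the 328 computed reactions from two molecules with no hydrogen among the atoms whose bonds form or break the zero-point step has a median of +1.4 kcal/mol and its first and last tenth at +0.2 kcal/mol and +2.2 kcal/mol: the second reaction's, +0.8 kcal/mol, lies between these two tenths.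

One bookkeeping matter remains, the standard state. Moving the standard state from 1 atm to 1 M lowers both free-energy barriers by 1.9 kcal/mol at 298.15 K (RT ln 24.46): in each reaction two molecules become one saddle point. What becomes of the gap between the two reactions along the way? The computed values say that the first reaction's barrier less the second's is +2.6 kcal/mol in electronic energy and +1.8 kcal/mol in free energy (low modes after Grimme, 1 M): the gap moves by less than 1.0 kcal/mol. And what do many such pairs show? On that count, this pair's two zero-point steps are about the same; in 74 of 100 pairs of this kind the zero-point step is the lower where a hydrogen is among the atoms whose bonds form or break.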